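What does exchanging chlorine for bromine on the alkyne do to the barrier for the addition of `CC(=O)c1cccc(C#[N+][S-])c1` across the triple bond?

In `CC(=O)c1cccc([C:3]#[N+:2][S-:6])c1` the carbon C3 carries the aryl ring with its acetyl group, and N2 links C3 to S6. In the chloro partner `Cl[C:9]#[CH:1]` chlorine sits on C9, and C1 carries a hydrogen. In the bromo partner `Br[C:9]#[CH:1]` bromine stands in the same place, and nothing else differs. Both C3-C9 and S6-C1 form in the reaction. Each product holds a five-membered ring. The halogen sits directly on C9, a reacting atom that gains a bond, and it forms or breaks no bond of its own.

From the structures the forecaster expected two effects to pull against each other. A larger and more polarizable bromine should lower the empty orbital of the alkyne a little further than chlorine, and C3-C9 should form with slightly less cost. The size of bromine on C9 was expected to add a small extra cost as the halogen and the aryl group on C3 passed each other. The forecaster concluded that the first effect would slightly outweigh the second, and that the two barriers would count as effectively the same.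

What follows is electronic energy at ωB97M-V/def2-TZVP on geometries from B3LYP-D3(BJ)/def2-SVP in the gas phase wherever nothing else is named, with each barrier counted from the separated molecules. The blind forecast that the two barriers would come out about the same does not hold: the barrier in electronic energy above the separated molecules at ωB97M-V/def2-TZVP//B3LYP-D3(BJ)/def2-SVP in the gas phase for the bromo member, 10.7 kcal/mol, is lower than that for the chloro member, 11.8 kcal/mol. Going from chlorine to bromine, the barrier in electronic energy above the separated molecules at ωB97M-V/def2-TZVP//B3LYP-D3(BJ)/def2-SVP in the gas phase of the bromo member lies 1.1 kcal/mol below that of the chloro member. On the size of that gap, the blind forecast of 0.6 kcal/mol for the gap between the two barriers in electronic energy above the separated molecules at ωB97M-V/def2-TZVP//B3LYP-D3(BJ)/def2-SVP in the gas phase came out 0.5 kcal/mol too small.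

Now the transition states of the two members, taken bond by bond. Charges are IAO charges and bond orders are Wiberg bond orders in the IAO basis, at B3LYP-D3(BJ)/def2-SVP. The halogen stands on C9, and the question opens at C3-C9 and then moves to S6-C1. Within each member the two bonds can be set against each other: S6-C1 and C3-C9 are about equally far along at the transition state of the chloro member, and at the transition state of the bromo member, S6-C1 and C3-C9 are about equally far along. Across the pair, the two members are about the same in the share of its change in bond order that C3-C9 has made, the share of its change in bond order that S6-C1 has made, the charge on C3, the charge on S6 and the charge on C1, all at the transition state. At C9, the atom that carries the halogen, the charge on C9 at the transition state of the bromo member, -0.23 e, is more negative than that at the transition state of the chloro member, -0.16 e. As for the position on the path, the transition state is early in both members.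

At the end of the step, the reaction energy in electronic energy between the separate, relaxed molecules of the two sides at ωB97M-V/def2-TZVP//B3LYP-D3(BJ)/def2-SVP in the gas phase for the chloro member, -91.6 kcal/mol, and that for the bromo member, -91.3 kcal/mol, are about the same. One more pair of barriers remains for the reader to set beside the first. The barrier in electronic energy above the separated molecules at B3LYP-D3(BJ)/def2-SVP in the gas phase for the chloro member, 7.7 kcal/mol, and that for the bromo member, 6.9 kcal/mol, are about the same.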